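Start with the groups on the reacting atoms of `COC(=O)[C@@:2]12[C@@H](C)[C@H](Cl)[C@@H:7]([CH:5]=[CH:8]1)[O:3][C:9]2=O>>COC(=O)[C:2]1=[CH:8][CH:5]=[CH:7][C@@H](Cl)[C@@H]1C.O=[C:9]=[O:3]`. C2 carries no hydrogen: it bears the methyl ester group, and its neighbours are C8, C9 and a ring carbon with a methyl group. C7 carries one hydrogen, and its neighbours are C5, O3 and a ring carbon with a chlorine atom.

As drawn, from left to right, this step is a retro-Diels-Alder loss of carbon dioxide from the bicyclic adduct of a 2-pyrone and an alkene.

What links C2 and C7 in the reactant? You can count three bridges of two atoms each. One is C8 and C5, joined by a double bond. One is C9 and O3, where C9 is a carbonyl carbon. The third is the pair of saturated carbons with the methyl group and the chlorine atom.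

Which bonds break? Two of them, C2-C9 and C7-O3, and both tie the bridge of C9 and O3 to the rest of the molecule. That bridge leaves as carbon dioxide: O3-C9 rises to a double bond, and C9 now bears two doubly bonded oxygens. What is new in the ring you have left? C2-C8 rises to a double bond, C5-C7 rises to a double bond, and C8-C5 drops to a single bond. The result is a conjugated diene running from C2, which now bears the ester group on a double bond, to C7, a doubly bonded carbon with its one hydrogen.

Gas phase, electronic energies, barriers from the reactant at its lowest located minimum; the geometries come from B3LYP-D3(BJ)/def2-SVP.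

At B3LYP-D3(BJ)/def2-SVP this step's barrier is 31.0 kcal/mol, at B3LYP-D3(BJ)/def2-TZVP 29.1 kcal/mol: a move by -1.9 kcal/mol.

For that change the class's median is -2.4 kcal/mol over 244 steps computed alike; eight of ten lie between -3.0 kcal/mol and -1.9 kcal/mol; this step lies at the upper edge of that span.

Take the barrier at B3LYP-D3(BJ)/def2-SVP of a next step computed alike and add the median of its class; the barrier at B3LYP-D3(BJ)/def2-TZVP should lie within 0.6 kcal/mol of that: it held in eight of ten or more of these steps.

This step itself: 31.0 kcal/mol at B3LYP-D3(BJ)/def2-SVP against 29.1 kcal/mol at B3LYP-D3(BJ)/def2-TZVP, 1.9 kcal/mol apart; with the median added 28.6 kcal/mol, 0.5 kcal/mol apart: within the allowance.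

The 244 steps counted include this step. With the geometries unchanged, a better level, ωB97M-V/def2-TZVP, gives this step a barrier of 38.2 kcal/mol.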